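Which groups sit on or next to the reacting atoms of `C1CC12[CH:2]=[CH:3][CH:5]=[CH:7]2.C[C:4](C1CC1)=[S:6]>>C[C@@:4]1(C2CC2)[C@@H:2]2C3(CC3)[C@@H:7]([CH:5]=[CH:3]2)[S:6]1`? In the diene `[CH:3]1=[CH:2]C2([CH:7]=[CH:5]1)CC2`, the ring carbons C2 and C7 each bear one hydrogen, and both are bonded to the same ring carbon, a spiro centre shared with a cyclopropane ring. In the partner `C[C:4](=[S:6])C1CC1`, C4 bears a methyl group and a cyclopropyl group and is double-bonded to S6.

The step drawn here, read from left to right, is a hetero-Diels-Alder reaction of a diene with a thiocarbonyl compound.

What stands on the product side? One molecule, `C[C@:4]1(C2CC2)[S:6][C@@H:7]2[CH:5]=[CH:3][C@H:2]1C21CC1`, holds all the atoms of both reactants. Its six-membered ring runs through C2, C3, C5, C7, S6 and C4, and the spiro carbon spans that ring as a one-atom bridge between C2 and C7.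

Which bonds are new, and which are gone? Two bonds form: C2-C4 and C7-S6. No bond breaks. The double bond C4-S6 drops to a single bond. In the former diene, C2-C3 and C5-C7 each drop to a single bond, and C3-C5 rises to a double bond.

What surrounds the new bonds? In the product, C4 is bonded to the methyl group, the cyclopropyl group, C2 and S6, and S6 links C4 to C7.

Reaction energies are differences between the separate, relaxed molecules of the two sides; the geometries come from B3LYP-D3(BJ)/def2-SVP and stay the same at both levels; electronic energies in the gas phase are used throughout.

At B3LYP/def2-SVP this step's reaction energy is -7.5 kcal/mol; at B3LYP-D3(BJ)/def2-SVP it is -20.6 kcal/mol, a shift of -13.1 kcal/mol.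

Within the class, over 160 counted steps, the shift has a median of -11.5 kcal/mol, eight of ten from -14.2 kcal/mol to -7.9 kcal/mol; this step is among those counted and lies inside that span.

As to a further step of the class, take 11.5 kcal/mol off the value at B3LYP/def2-SVP, and the result estimates that step's reaction energy at B3LYP-D3(BJ)/def2-SVP, give or take 3.6 kcal/mol, that span's farthest reach from its median; that margin is on the change of level alone.

Worked on this step, -7.5 kcal/mol less 11.5 kcal/mol makes -19.0 kcal/mol, against -20.6 kcal/mol at B3LYP-D3(BJ)/def2-SVP, 1.6 kcal/mol away, inside the margin; the rule aside, 13.1 kcal/mol separates the value at B3LYP/def2-SVP from the value at B3LYP-D3(BJ)/def2-SVP.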